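`[H]/N=[CH:1]/[C:2](C)=[CH:3]\N`

Two bonds do the main work in this step: C1-H1 breaks and C3-H1 forms. The starting material `[H]/N=[CH:1]/[C:2](C)=[CH:3]\N` has H1 on the imine carbon C1. Next to C1 sits C2, which bears the methyl group, and C2 is double-bonded to C3, the carbon that carries the amino group. In the product `C[C:2]([CH2:3]N)=[C:1]=N` the hydrogen H1 has moved across to C3. C2-C3 drops to a single bond and C2-C1 rises to a double bond, so C1 ends up doubly bonded to both its nitrogen and C2.

H1 passes from C1 to C3 with C2 in between. At the saddle point the reacting atoms C1, C2, C3 and H1 form a ring of four atoms.

For anyone planning chemistry around such a shift, the practical questions are these. How high is the barrier for moving H1 across? Where does the product lie against the starting material? And how far does the answer depend on the level chosen for the energy?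

A word on conventions comes ahead of any number: energies are given in electronic energy at B3LYP-D3(BJ)/def2-SVP in the gas phase, unless something else is named, and a barrier is counted from the minimum at the reactant end of the path. The saddle point and the minima on both sides were optimised at that level, and each other level is a single point on those structures.

For the transfer of H1 the calculation finds a 75.9 kcal/mol barrier in electronic energy above the minimum at the reactant end of the path at B3LYP-D3(BJ)/def2-SVP in the gas phase. For the product it returns a reaction energy in electronic energy between the minima at the two ends of the path at B3LYP-D3(BJ)/def2-SVP in the gas phase that comes to 16.8 kcal/mol.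

What is left when the dispersion term is taken out? The computed result is then a 75.6 kcal/mol barrier in electronic energy above the minimum at the reactant end of the path at B3LYP/def2-SVP//B3LYP-D3(BJ)/def2-SVP in the gas phase. On the size of that term, at B3LYP-D3(BJ)/def2-SVP, in electronic energy, the D3(BJ) dispersion term moves the barrier, counted from the minimum at the reactant end of the path, by 0.3 kcal/mol, which counts as about the same. The same level yields a reaction energy in electronic energy between the minima at the two ends of the path at B3LYP/def2-SVP//B3LYP-D3(BJ)/def2-SVP in the gas phase that comes to 16.4 kcal/mol.

What does the remaining level say? It delivers an 80.1 kcal/mol barrier in electronic energy above the minimum at the reactant end of the path at M06-2X/def2-TZVP//B3LYP-D3(BJ)/def2-SVP in the gas phase, along with a reaction energy in electronic energy between the minima at the two ends of the path at M06-2X/def2-TZVP//B3LYP-D3(BJ)/def2-SVP in the gas phase that comes to 13.6 kcal/mol. Set against the geometry's own level, going from B3LYP-D3(BJ)/def2-SVP to M06-2X/def2-TZVP//B3LYP-D3(BJ)/def2-SVP, in electronic energy in the gas phase, raises the barrier, counted from the minimum at the reactant end of the path, by 4.2 kcal/mol.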